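How close can a forecast from the structures alone come to the calculated barrier and shape of this carbon shift?

Begin with what the forecaster could see. It had the structures, the bonds that change, the level and the medium. It could see no number of the calculation. So let us look at the same drawing: `N[C:2](N)=[CH2:5].C[C:9](=O)[CH:1](C)C>>C[C:9](=O)[CH2:5][C:2](N)(N)[CH:1](C)C`. Partner A is `C[C:9](=O)[CH:1](C)C`, which bears C1 and C9, and partner B is `[CH2:5]=[C:2](N)N`, which bears C2 and C5.

Read the drawing atom by atom. In partner A, C9 is the ketone carbon, which carries the oxygen and a methyl group, and C1 is the central carbon of the isopropyl group attached to it. In partner B, C2 carries two amino groups and is double-bonded to the methylene end C5. In the product, C9 still has its oxygen and its methyl group, but it is now joined to C5. C2 keeps both amino groups and has taken over C1. So C1-C9 breaks, C1-C2 forms, C9-C5 forms, and C2-C5 drops to a single bond. The reacting atoms C1, C9, C5 and C2 make a ring of four atoms in the transition state.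

Now follow the forecaster's reasoning. The forecaster reasoned that the saturated carbon C1 would have no orbital to relay charge. It reasoned that the four carbons would have to squeeze into a small ring, and that an alkyl group would be a poor leaving group from a ketone carbon. The forecaster judged that these features would point to a hard step. The forecaster expected some relief from the two amino groups on C2, which should make C5 a strong nucleophile. From the balance of the two the forecaster inferred a single figure for the barrier above the complex of the two partners. The forecaster expected the C1-C9 bond to be stretched at the transition state, and it expected C1-C2 to be still longer there. The forecaster also expected a transition state in the middle of the path, resembling neither end.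

Let us turn to the calculation, with one convention settled at the start: barriers are counted from the complex of the two partners; unless something else is named they are given in electronic energy, in the gas phase, at ωB97M-V/def2-TZVP//B3LYP-D3(BJ)/def2-SVP. The step as a whole comes with a reaction energy of -9.6 kcal/mol in electronic energy between the minima at the two ends of the path at ωB97M-V/def2-TZVP//B3LYP-D3(BJ)/def2-SVP in the gas phase. Where does the energy go on the way up? The 77.4 kcal/mol of electronic energy to distort partner A, the 20.7 kcal/mol of electronic energy to distort partner B and the electronic interaction energy of -52.4 kcal/mol between them add up to the barrier of 45.7 kcal/mol in electronic energy above the separated molecules at B3LYP-D3(BJ)/def2-SVP in the gas phase. The calculated height of the step is a barrier of 61.4 kcal/mol in electronic energy above the complex of the two partners at ωB97M-V/def2-TZVP//B3LYP-D3(BJ)/def2-SVP in the gas phase. The blind forecast of 52.0 kcal/mol for the barrier in electronic energy above the complex of the two partners at ωB97M-V/def2-TZVP//B3LYP-D3(BJ)/def2-SVP in the gas phase came out 9.4 kcal/mol too low.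

Next come the lengths of the bonds in the ring. The breaking bond runs from C1-C9 at 1.53 Å at the reactant end of the path to C1-C9 at 2.15 Å at the transition state. The forecast of 2.05 Å for C1-C9 came out 0.10 Å too short, which counts as a hit. The bond forming to C2 stands at C1-C2 at 2.67 Å. The forecast of 2.25 Å for C1-C2 came out 0.42 Å too short. The remaining forming bond has C9-C5 at 1.56 Å, against C9-C5 at 1.52 Å at the product end of the path.

Lengths tell only part of the story, so we also need the electrons. Bond orders are Wiberg bond orders in the IAO basis and charges are IAO charges, at B3LYP-D3(BJ)/def2-SVP. Between the frontier orbitals of the partners, the gap from the HOMO of partner A to the LUMO of partner B at B3LYP-D3(BJ)/def2-SVP, 8.1 eV, is larger than the gap from the HOMO of partner B to the LUMO of partner A at B3LYP-D3(BJ)/def2-SVP, 4.8 eV. Which way does charge travel between them? Partner B has given up 0.59 e of charge at the transition state. The migrating carbon goes from a charge of -0.13 e on C1 at the reactant end of the path to a charge of -0.29 e on C1 at the transition state. The methylene end goes from a charge of -0.48 e on C5 at the reactant end of the path to a charge of -0.31 e on C5 at the transition state.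

The bond orders complete the view of the ring, with a C9-C5 bond order of 0.88, a C1-C9 bond order of 0.43 and a C1-C2 bond order of 0.14. The old double bond carries a C2-C5 bond order of 1.03. The path has a single stage, and along the path C9-C5 changes before C1-C2. Measured against the product, C9-C5 has covered 90% of the way to its product bond order at the transition state, while C1-C9 has covered 56% of the way to its product bond order. For the bond to C2, C1-C2 has covered 15% of the way to its product bond order. The three forming and breaking bonds have made 54% of their change in bond order on average, with a synchronicity of 0.64 at the transition state. As for the position of the step along its path, the blind forecast that the transition state would be central holds: the transition state is central.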